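How high is the barrier for this step, and how far apart are the two reacting carbons at its transition state?

The step as drawn: `C(Oc1[c:4]c2c(cc1OC)C[C@H]1OC=C3[C@H]1[C@@]2(C#N)CCC13OCCO1)[CH:1]=[CH2:2]>>N#C[C@@]12[C@@H]3C(=CO[C@@H]3Cc3c1[c:4]1c(OC[C@@H:1]1[CH2:2])c(OC)c3)C1(OCCO1)CC2`

As drawn, the step is a closure of a five-membered ring by an aryl radical on an allyl group.

Reading the labels: C4 is the ring carbon with the open valence, and it carries no hydrogen. One of its ring neighbours bears the allyl ether oxygen. The other bears the quaternary carbon with the cyano group. From that oxygen a methylene leads to C1, and C1 is double-bonded to the terminal carbon C2.

Bookkeeping: C1-C4 forms, and nothing is drawn as breaking. C2-C1 turns into a single bond, and in the product C2 is a methylene end that carries the radical.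

Open questions for later me: how long is C1-C4 at the transition state? How much has C2-C1 changed there? What does the climb cost, and how much energy comes out of the step?

The double bond of the side chain has a C2-C1 distance of 1.32 Å in the path's first minimum. Turning to the forming bond, the calculation places C1-C4 at 2.31 Å at the saddle point, alongside C2-C1 at 1.35 Å at the saddle point. The new ring carries a C1-C4 separation of 1.53 Å at the path's end, and the side chain has C2-C1 of length 1.49 Å at the end of the path.

Now for the energies: gas-phase electronic energy is meant, counted from the path's first minimum. The neural network potential OrbMol v2 supplied both geometries and energies.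

The climb comes out as a 4.0 kcal/mol barrier. For the overall balance, the step has a reaction energy of -29.7 kcal/mol between the two end minima. A single initial conformer underlies the barrier. The potential imitates ωB97M-V with def2-TZVPD.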